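Look at the reactant `C[C@:8]([N+](=O)[O-])([CH2:2][CH:9]=[CH2:4])[CH:6]=[CH2:3]` with me and start at C8. What sits on it? A methyl group, a nitro group, the vinyl group made of C6 and C3, and the allyl chain that runs from C2 through C9 to C4. So C8 is a carbon with four different partners, and both alkene arms hang from it.

Now look at the product `C/[C:8]([N+](=O)[O-])=[CH:6]\[CH2:3][CH2:4][CH:9]=[CH2:2]`. What has changed? C2-C8 breaks, and C4-C3 forms as a new bond between the two methylene ends. C8-C6 rises to a double bond, and C6-C3 drops to a single bond. In the allyl arm, C9-C2 rises to a double bond, while C4-C9 drops to a single bond. The nitro group and the methyl group stay on C8, which now belongs to an alkene.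

Which atoms take part at the saddle point? C8, C6, C3, C4, C9 and C2, and there the reacting atoms form a ring of six atoms in a boat shape.

How high is the climb to that point, and what does the answer depend on once you name a level? You need a convention before any energy: unless something else is named, an energy here is an electronic energy at B3LYP-D3(BJ)/def2-SVP in the gas phase, and a barrier is counted from the reactant at its lowest located minimum.

All structures were optimised at B3LYP-D3(BJ)/def2-SVP, and for the reaction energy the calculation finds a -3.0 kcal/mol reaction energy in electronic energy between the separate, relaxed molecules of the two sides at B3LYP-D3(BJ)/def2-SVP in the gas phase.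

What do the three levels say about the climb itself? Here is the comparison: with the saddle point and the minima on both sides kept as optimised at B3LYP-D3(BJ)/def2-SVP, the barrier in electronic energy above the reactant at its lowest located minimum in the gas phase comes to 36.5 kcal/mol at B3LYP-D3(BJ)/def2-SVP, 38.7 kcal/mol at B3LYP/def2-SVP and 43.6 kcal/mol at M06-2X/6-31G(d).

What does the dispersion term contribute? In this calculation, at B3LYP-D3(BJ)/def2-SVP, in electronic energy, the D3(BJ) dispersion term lowers the barrier, counted from the reactant at its lowest located minimum, by 2.3 kcal/mol.

The same geometries, taken with the dispersion term left out, yield a -4.5 kcal/mol reaction energy in electronic energy between the separate, relaxed molecules of the two sides at B3LYP/def2-SVP//B3LYP-D3(BJ)/def2-SVP in the gas phase.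

And the third level? For the two sides of the step it returns a -1.8 kcal/mol reaction energy in electronic energy between the separate, relaxed molecules of the two sides at M06-2X/6-31G(d)//B3LYP-D3(BJ)/def2-SVP in the gas phase.

As for its barrier, set against B3LYP-D3(BJ)/def2-SVP, M06-2X/6-31G(d)//B3LYP-D3(BJ)/def2-SVP raises the barrier, counted from the reactant at its lowest located minimum, by 7.2 kcal/mol, both in electronic energy in the gas phase.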